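`O[C@@H]1[CH2:8][C@@H:9]1[CH2:6][OH:5]`

Five atoms make up the ring in which the bonds change at the saddle point: H8, C8, C9, C6 and H6. Reading the labelled reactant `O[C@@H]1[CH2:8][C@@H:9]1[CH2:6][OH:5]`, C8 is the methylene carbon of the cyclopropane, C9 is the ring carbon next to it, and C6 is the carbon of the hydroxymethyl group that C9 carries, with O5 as its hydroxyl oxygen. H8 sits on C8 and H6 on C6, so the two hydrogen atoms are separated by the chain C8, C9, C6.

In this step C8-H8 breaks, C6-H6 breaks, and H6-H8 forms. The products are dihydrogen, `[H][H]`, and a species drawn with a negative formal charge on C8 and a positive formal charge on C6, `O[C@@H]1[CH-:8][C@@H:9]1[CH+:6][OH:5]`. The three-membered ring and both hydroxyl groups remain in place as drawn.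

Two carbon-hydrogen bonds are given up for one bond between the hydrogen atoms, and the organic product is drawn with separated charges. How high is the barrier for such a step, and how much does the number move when the level of theory is changed on the same set of optimised structures? A convention is needed before any value is quoted: unless something else is named, an energy here is an electronic energy at B3LYP-D3(BJ)/def2-SVP in the gas phase, and a barrier is counted from the minimum at the reactant end of the path.

For the barrier, the calculation gives the following across the four levels: on the geometries optimised at B3LYP-D3(BJ)/def2-SVP, the saddle point's and those of the minima on both sides, the barrier in electronic energy above the minimum at the reactant end of the path in the gas phase comes to 92.2 kcal/mol at B3LYP-D3(BJ)/def2-SVP, 94.0 kcal/mol at B3LYP/def2-SVP, 103.1 kcal/mol at M06-2X/def2-TZVP and 101.4 kcal/mol at ωB97M-V/def2-TZVP. At the geometry's own level the step has a reaction energy in electronic energy between the minima at the two ends of the path at B3LYP-D3(BJ)/def2-SVP in the gas phase that comes to 82.2 kcal/mol.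

The other levels can now be taken in turn, beginning with the one that shares its basis set with the optimisation. According to the calculation, going from B3LYP-D3(BJ)/def2-SVP to B3LYP/def2-SVP//B3LYP-D3(BJ)/def2-SVP, in electronic energy in the gas phase, raises the barrier, counted from the minimum at the reactant end of the path, by 1.8 kcal/mol. The same level yields a reaction energy in electronic energy between the minima at the two ends of the path at B3LYP/def2-SVP//B3LYP-D3(BJ)/def2-SVP in the gas phase that comes to 82.3 kcal/mol.

Next come the two levels with the other basis set. For the first of these, going from B3LYP-D3(BJ)/def2-SVP to M06-2X/def2-TZVP//B3LYP-D3(BJ)/def2-SVP, in electronic energy in the gas phase, raises the barrier, counted from the minimum at the reactant end of the path, by 10.9 kcal/mol. Here the calculation gives a reaction energy in electronic energy between the minima at the two ends of the path at M06-2X/def2-TZVP//B3LYP-D3(BJ)/def2-SVP in the gas phase that comes to 87.1 kcal/mol.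

For the remaining level, going from B3LYP-D3(BJ)/def2-SVP to ωB97M-V/def2-TZVP//B3LYP-D3(BJ)/def2-SVP, in electronic energy in the gas phase, raises the barrier, counted from the minimum at the reactant end of the path, by 9.2 kcal/mol. The corresponding single points give a reaction energy in electronic energy between the minima at the two ends of the path at ωB97M-V/def2-TZVP//B3LYP-D3(BJ)/def2-SVP in the gas phase that comes to 85.6 kcal/mol.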